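`CC(=O)[N-:1]/[N+:8](C)=[N:4]/C.C1CC1[CH:7]=[CH2:2]>>CC(=O)[N:1]1[N:8](C)[N:4](C)[C@@H:7](C2CC2)[CH2:2]1`

`CC(=O)[N-:1]/[N+:8](C)=[N:4]/C.C=CC[CH:7]=[CH2:2]>>C=CC[C@@H:7]1[N:4](C)[N:8](C)[N:1](C(C)=O)[CH2:2]1`

The two reactions drawn here belong to one class: read from left to right, each is a 1,3-dipolar cycloaddition of an azimine to an alkene.

Same in both reactions: the azimine partner, a chain of three nitrogens, N1, N8 and N4. N1 carries an acetyl group and the formal negative charge. N8, in the middle, carries a methyl group and the formal positive charge. N4 carries a methyl group and is drawn double-bonded to N8. The alkene terminus is also shared: C2 is a bare methylene end, double-bonded to C7.

Bond changes, for the cyclopropyl member and the allyl member alike: N4-C7 forms and N1-C2 forms. N4-N8 drops to a single bond, and C7-C2 drops to a single bond.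

The one changed group sits directly on C7, an atom that takes on a new bond. In the cyclopropyl member, C7 carries a cyclopropyl ring, which stays intact as drawn. In the allyl member, C7 carries an allyl group, a methylene joined to a vinyl end, and that other carbon-carbon double bond stays untouched as drawn.

Each product is a saturated five-membered ring with three nitrogens in a row and two carbons. Its substituents are the acetyl group, two methyl groups and the cyclopropyl or allyl group.

A barrier means, for both members, the height above the separated molecules; no lower barrier is named where the two lie within 1.0 kcal/mol; the geometries come from B3LYP-D3(BJ)/def2-SVP for both kinds of energy, the harmonic frequencies from the same level; the barriers are given at B3LYP-D3(BJ)/def2-SVP, in the gas phase, all of them; the free energies are for 298.15 K, each molecule taken as an ideal gas at 1 atm; the free energy, unlike the electronic energy, counts that two separate molecules give up free motion to reach one saddle point. The members are compared by their endo transition states, and the exo ones are left out.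

The barriers in electronic energy are 7.7 kcal/mol for the cyclopropyl member and 7.3 kcal/mol for the allyl member; with 0.4 kcal/mol between the two, the barriers are too close to call.

In free energy the calculation gives 23.4 kcal/mol for the cyclopropyl member and 22.3 kcal/mol for the allyl member: the two lie 1.1 kcal/mol apart, and the allyl member has the lower barrier.

The barriers move by +15.7 kcal/mol for the cyclopropyl member and by +15.0 kcal/mol for the allyl member between electronic energy and free energy; the allyl member's barrier less the cyclopropyl member's makes a gap of -0.4 kcal/mol before the change and of -1.1 kcal/mol after, a move of 0.7 kcal/mol.

Among 189 counted pairs that 162 reactions of the class form, 15.6 kcal/mol is the median size of a barrier's move and 0.5 kcal/mol that of a gap's; eight of ten gaps move by 1.0 kcal/mol or less; where the gap is called in electronic energy, in 117 pairs, the order holds in free energy in 98, turns in none and is too close to call in 19; this pair is among those counted.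

For a further pair of this class, carry the gap over from electronic energy to free energy unchanged and allow 1.0 kcal/mol, which covers eight cases of ten; a single barrier is another matter: its median move, 15.6 kcal/mol, is at least twice the gap's, 0.5 kcal/mol; none of these numbers says how accurate the harmonic treatment is.

This pair's gap moves by 0.7 kcal/mol, within the allowance of 1.0 kcal/mol; and an order that cannot be called in electronic energy is called in free energy: the lower barrier is the allyl member's.

How often such an estimate holds was counted on some computed cases of the class; for further cases it may hold less often.

With the geometries unchanged, a better level, ωB97M-V/def2-TZVP, gives electronic barriers of 15.3 kcal/mol for the cyclopropyl member and 15.1 kcal/mol for the allyl member.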